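`NC(=O)C1C[CH2:9]1.N=[C:6]=[CH2:10]`

Notes for myself on a two-step chain, worked from the drawings before any energy comes in.

In step 1 C10-H9 and C9-C6 form and C9-H9 breaks. What that leaves behind is one molecule where there were two. The reactants are `NC(=O)C1CC1` and `C=C=N`, with labels `O=[C:11]([NH2:8])[CH:2]1C[CH2:9]1` and `N=[C:6]=[CH2:10]`. The former is a cyclopropane with a primary amide group on one ring carbon. That ring carbon is C2, and C9 is a ring neighbour of it that carries H9. The latter is a chain of three heavy atoms with two cumulated double bonds: the methylene carbon C10, the central carbon C6, and a terminal nitrogen with one hydrogen. In the reactants C9 holds H9; in the product C9 holds C6, and the former H9 sits on C10. C10-C6 is drawn double in the reactant and drops to a single bond in the product.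

At the saddle point the reacting atoms form a ring of four atoms: C9, H9, C10 and C6. How long are the three changing contacts there? The optimised geometry has lengths of 1.70 Å for C10-H9 and 1.78 Å for C9-C6 and 1.27 Å for C9-H9 at the saddle point of step 1. For the next numbers a definition is needed: by bond order is meant the Wiberg bond order in the IAO basis, by charge the IAO charge, at B3LYP-D3(BJ)/def2-SVP on the data set's geometries. How far has each bond come in this one picture? The forming pair shows a C10-H9 bond order of 0.24 at the saddle point of step 1 and a C9-C6 bond order of 0.61. The breaking bond has a C9-H9 bond order of 0.46, and the cumulated carbon-carbon bond has a C10-C6 bond order of 1.38. Around that ring the calculation finds H9 with a charge of 0.27 e, C9 with a charge of -0.25 e and C6 with a charge of 0.19 e. The methylene end comes out as C10 with a charge of -0.47 e.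

The product of this step is `[H]/N=C(/C)C1CC1C(N)=O`, with labels `[H]/N=[C:6](/[CH3:10])[CH:9]1C[CH:2]1[C:11](=O)[NH2:8]`. What can be read off it? C6 is now an imine carbon with three substituents: its nitrogen, the methyl group built from C10 and the former H9, and the ring carbon C9. The three-membered ring is intact, and it carries two groups on neighbouring carbons, the amide and the new imine.

Labels run through the whole chain; which of several like atoms carries a label into the next step is our convention and no finding.

In step 2 C2-H8 forms and N8-H8 and C2-C11 break. The atoms involved all belong to the amide corner of `[H]/N=C(/C)C1CC1C(N)=O`: C2 is the ring carbon that bears the amide, C11 is the carbonyl carbon, N8 the amide nitrogen, and H8 one of the two hydrogens on N8. In the reactant of this step C2 holds C11 and N8 holds H8; in the products C2 holds the former H8, and C11 and N8 belong to a molecule of their own. C11-N8 is drawn single in the amide and rises to a double bond in the product that carries it. The imine side chain on C9 is drawn alike on both sides of this step.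

At this saddle point too the reacting atoms form a ring of four atoms: C2, C11, N8 and H8. The structure shows lengths of 1.26 Å for C2-H8 and 1.46 Å for N8-H8 and 1.75 Å for C2-C11 at the saddle point of step 2. Which of the three changing bonds has come furthest in this picture? The forming bond has a C2-H8 bond order of 0.45. The two breaking bonds have an N8-H8 bond order of 0.29 and a C2-C11 bond order of 0.59. The bond that ties C11 to N8 has a C11-N8 bond order of 1.51. The amide atoms of the ring appear as H8 with a charge of 0.31 e, N8 with a charge of -0.60 e and C11 with a charge of 0.46 e. The cyclopropane carbon appears as C2 with a charge of -0.31 e.

The products are `[H]/N=C(/C)C1CC1` and `N=C=O`, with labels `[H]/N=[C:6](/[CH3:10])[CH:9]1C[CH2:2]1` and `O=[C:11]=[NH:8]`. In the former C2 is a plain ring carbon with the former H8 on it, and the cyclopropane keeps one substituent, the methyl imine group on C9. The latter is a chain of three heavy atoms, oxygen, C11 and N8, with two cumulated double bonds and one hydrogen on N8. One molecule has become two.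

From the first structure to the last, by the labels: C10-H9, C9-C6 and C2-H8 are there at the end and were not at the start; C9-H9, N8-H8 and C2-C11 were there at the start and are not at the end.

What stays open for me after the drawings: how high do these two four-atom rings sit in energy, and which of them asks for the larger barrier?

Now the energies, beginning with what kind they are, whose they are and what the joining of the entries is worth, and then the whole profile. The energies are electronic energies, without zero-point or thermal corrections; the level is B3LYP-D3/TZVP, the medium the gas phase; a barrier counts from the side before its step, each molecule optimised on its own. A trained classifier tied each saddle point to its reaction in the RGD1 data set, which reports no path followed from any of them at a DFT level; the energies, at B3LYP-D3/TZVP, are the set's own; bond orders and charges are ours, at B3LYP-D3(BJ)/def2-SVP on its geometries. No number here says that a molecule would take this road. Each step stands in the data set as an entry of its own, and we have laid them end to end: one entry's product is the next entry's reactant, and its energies in the two entries agree within 0.05 kcal/mol. Step by step, in kcal/mol from the starting molecules, a minus sign for below: barrier 70.7, saddle point 70.7, product -32.1; barrier 82.4, saddle point 50.3, products -13.6.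

Next, what the calculation says about the barriers, the heights and where this road stops. Step 2 has the largest barrier, 82.4 kcal/mol, which is also the largest rise to any later saddle point: judged by electronic energy, it is the slowest step of this chain. Worth keeping apart: the slowest step of this chain is not its highest point: step 2 has the largest barrier, and the highest point is the saddle point of step 1. For the two ends: this chain ends 13.6 kcal/mol below the starting molecules. The bookkeeping for one saddle point: step 2's barrier, 82.4 kcal/mol, is counted from the product of step 1, which lies 32.1 kcal/mol below the starting molecules: so the saddle point of step 2 lies 50.3 kcal/mol above the starting molecules. And the saddle point of step 1, 70.7 kcal/mol above the starting molecules, is the highest point of this chain.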